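`CC(=O)OC[C@H:7](C(C)C)[C:2](=O)[CH:5]=[N+:3]=[N-:1]`

Which bonds does the step below make and break, and what stands on each side of it?

C7, a stereocentre, carries a hydrogen, an isopropyl group and a methylene arm ending in an acetate ester; its fourth partner is the carbonyl carbon C2, whose other neighbour is C5, which bears one hydrogen and the diazo group, with N3 attached to C5 and N1 at the end, N3 formally positive and N1 formally negative: `CC(=O)OC[C@H:7](C(C)C)[C:2](=O)[CH:5]=[N+:3]=[N-:1]>>CC(=O)OC[C@H:7](C(C)C)[CH:5]=[C:2]=O.[N:3]#[N:1]`. The step drawn here, read from left to right, is a Wolff rearrangement.

The left side is one molecule, the diazoketone `CC(=O)OC[C@@H:7]([C:2](=O)[CH:5]=[N+:3]=[N-:1])C(C)C`. The right side holds two molecules, the ketene `CC(=O)OC[C@@H:7]([CH:5]=[C:2]=O)C(C)C` and dinitrogen `[N:3]#[N:1]`. The new bond is C7-C5: C7 passes from C2 to C5, and C7-C2 is lost. C5-N3 breaks as well, and N3 and N1 leave as a neutral pair, with N3-N1 drawn as a triple bond on the right. C2-C5 rises to a double bond. On the right C2 has two partners, C5 and the oxygen, each joined by a double bond, and it carries no hydrogen; C5 bears its hydrogen, C7 and C2. The formal charges of the left side are absent on the right.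

All energies are electronic energies in the gas phase; each reaction energy is taken between the separate, relaxed molecules of the two sides; the geometries come from B3LYP-D3(BJ)/def2-SVP and stay the same at both levels. At M06-2X/def2-TZVP this step's reaction energy is -32.3 kcal/mol; at ωB97M-V/def2-TZVP it is -33.8 kcal/mol, a shift of -1.5 kcal/mol. Within the class, over 110 counted steps, shifts run from -1.6 kcal/mol to -1.2 kcal/mol in eight cases of ten, with a median of -1.4 kcal/mol; this step is among those counted and lies inside that span. For a further step of this class, take 1.4 kcal/mol off its reaction energy at M06-2X/def2-TZVP to estimate the one at ωB97M-V/def2-TZVP, with a margin of 0.2 kcal/mol, that span's farthest reach from its median; the margin tells how well the one level can stand in for the other in this class, not how accurate either is. Worked on this step, -32.3 kcal/mol less 1.4 kcal/mol makes -33.7 kcal/mol, where ωB97M-V/def2-TZVP gives -33.8 kcal/mol; the difference, 0.1 kcal/mol, is inside the margin.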